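`C[C:1](C)=[N:8]/[C:6](N)=[N:2]/N`

Four atoms carry every change in this step: C1, N8, C6 and N2, and at the saddle point they form a ring of four atoms. The open-chain reactant `C[C:1](C)=[N:8]/[C:6](N)=[N:2]/N` holds them in a row. C1 bears two methyl groups and is joined to N8 by a double bond. N8 is singly bonded to C6, which carries an amino group. C6 in turn is doubly bonded to N2, and N2 carries an amino group of its own.

What has to happen for the product `C[C:1]1(C)[N:8]=[C:6](N)[N:2]1N` to appear? The two ends of the row meet, and C1-N2 forms. Inside the chain the double bonds change places. C1-N8 drops to a single bond. C6-N8 rises to a double bond. C6-N2 drops to a single bond. One new bond and three changed ones are thus all that the drawn structures ask for.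

How are the energies of this closure to be read? One convention comes in front of them: unless something else is named, an energy here is an electronic energy at B3LYP-D3(BJ)/def2-SVP in the gas phase, and a barrier is counted from the minimum at the reactant end of the path. The saddle point and the minima on both sides of it were optimised there, and every other level named below is a single point on those structures.

How high is the climb at the geometry's own level, and where does the product end lie? The calculation gives a barrier of 30.2 kcal/mol in electronic energy above the minimum at the reactant end of the path at B3LYP-D3(BJ)/def2-SVP in the gas phase. For the closed product it gives a reaction energy of 13.9 kcal/mol in electronic energy between the minima at the two ends of the path at B3LYP-D3(BJ)/def2-SVP in the gas phase.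

What does the barrier become at the level whose name differs from this one only by the dispersion term? Set against B3LYP-D3(BJ)/def2-SVP, B3LYP/def2-SVP//B3LYP-D3(BJ)/def2-SVP moves the barrier, counted from the minimum at the reactant end of the path, by 0.4 kcal/mol, which counts as about the same, both in electronic energy in the gas phase. The reaction energy there comes out as a reaction energy of 14.6 kcal/mol in electronic energy between the minima at the two ends of the path at B3LYP/def2-SVP//B3LYP-D3(BJ)/def2-SVP in the gas phase.

Next come the two levels that share a basis set of their own. What does the first of them do to the barrier? Set against B3LYP-D3(BJ)/def2-SVP, M06-2X/def2-TZVP//B3LYP-D3(BJ)/def2-SVP raises the barrier, counted from the minimum at the reactant end of the path, by 1.6 kcal/mol, both in electronic energy in the gas phase. For the two ends of the path the calculation gives a reaction energy of 11.2 kcal/mol in electronic energy between the minima at the two ends of the path at M06-2X/def2-TZVP//B3LYP-D3(BJ)/def2-SVP in the gas phase.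

And the second of them? Set against B3LYP-D3(BJ)/def2-SVP, ωB97M-V/def2-TZVP//B3LYP-D3(BJ)/def2-SVP moves the barrier, counted from the minimum at the reactant end of the path, by 0.5 kcal/mol, which counts as about the same, both in electronic energy in the gas phase. Its value for the two ends of the path is a reaction energy of 9.8 kcal/mol in electronic energy between the minima at the two ends of the path at ωB97M-V/def2-TZVP//B3LYP-D3(BJ)/def2-SVP in the gas phase.

How do the four barriers stand side by side? In the calculation, keeping the structures of the saddle point and of the minima on both sides as B3LYP-D3(BJ)/def2-SVP gave them, the barrier in electronic energy above the minimum at the reactant end of the path in the gas phase is 30.2 kcal/mol at B3LYP-D3(BJ)/def2-SVP, 30.5 kcal/mol at B3LYP/def2-SVP, 31.8 kcal/mol at M06-2X/def2-TZVP and 29.7 kcal/mol at ωB97M-V/def2-TZVP.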